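The forecaster could see two drawn structures, the list of bonds that change, and the method to be used; it could see no energy, no length and no geometry. The starting material is `C[CH:7](C)[C:6](=O)[C:9]#[C:2]N`, a ketone whose carbonyl carbon C6 carries an isopropyl group through C7 on one side and an amino-capped triple bond through C9 on the other. The product is `C[CH:7](C)[C:9]([C-:2]=[NH2+])=[C:6]=O`. Reading one drawing against the other, C7-C6 breaks and C7-C9 forms. The isopropyl carbon moves over by one position, and the three carbons C6, C7 and C9 make up a ring of three atoms while it does so. In the product drawing C6 is the middle carbon of a ketene, and C2 bears a formal negative charge beside a positively charged nitrogen.

The forecaster reasoned that a secondary alkyl carbon has no lone pair of its own to help it across, so it expected a costly bridging arrangement with partial bonds from C7 to both neighbours. It thought that the nitrogen lone pair would push electron density along the triple bond toward C9, and that this should take something off the barrier. The forecaster judged that a charge-separated product with a ketene and a carbene-like carbon would lie well above the ynone in the gas phase. The transition state should then look like the product. From that the forecaster inferred that the old bond would be stretched a good way, and that the new bond should already be the shorter of the two. For the barrier it expected a value above that of ordinary pericyclic steps, tempered by the nitrogen.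

Now to what the calculation gives, starting with the geometry of the saddle point. It has a single imaginary frequency of 630i cm-1, and the path has a single stage. For the new bond the calculation gives C7-C9 measuring 2.07 Å at the transition state; the forecast of 1.72 Å for C7-C9 was 0.35 Å too short. In the product that bond ends up as C7-C9 measuring 1.52 Å at the product end of the path. The old bond starts out as C7-C6 measuring 1.53 Å at the reactant end of the path. At the saddle point the calculation gives C7-C6 measuring 2.01 Å at the transition state, and the forecast of 1.98 Å for C7-C6 was 0.03 Å too short, which counts as a hit. Set side by side, C7-C6 at the transition state, 2.01 Å, is shorter than C7-C9, 2.07 Å. The forecast that the new bond would already be the shorter of the two does not hold.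

The next question is what the climb costs. A word on conventions belongs here: barriers are counted from the minimum at the reactant end of the path; unless something else is named they are given in electronic energy, in the gas phase, at B3LYP-D3(BJ)/def2-SVP. The product side comes out with a reaction energy of 13.1 kcal/mol in electronic energy between the minima at the two ends of the path at B3LYP-D3(BJ)/def2-SVP in the gas phase. For the shift itself the calculation gives a barrier of 48.5 kcal/mol in electronic energy above the minimum at the reactant end of the path at B3LYP-D3(BJ)/def2-SVP in the gas phase; the blind forecast of 46.0 kcal/mol for the barrier in electronic energy above the minimum at the reactant end of the path at B3LYP-D3(BJ)/def2-SVP in the gas phase was 2.5 kcal/mol too low.

What remains is how far along the saddle point sits between the two drawings. Bond orders speak to this, and here the bond orders are of Wiberg's kind, in the IAO basis and the charges are IAO charges. The calculation gives a C7-C9 bond order of 0.34 at the transition state and a C7-C6 bond order of 0.38. In terms of progress, C7-C9 stands at 35% of its change in bond order, while C7-C6 stands at 61% of its change in bond order. Averaged, the two forming and breaking bonds have made 48% of their change in bond order on average. On the position of the transition state: the blind forecast that the transition state would be late does not hold: the transition state is central.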